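The forecaster had the structures and the bonds that change in front of it, and it saw no number of the calculation: no energy and no length. The reaction, with labels on the reacting atoms, is `c1(cnc(c(NS(=O)(=O)c2ccc(c(c2)Cl)Cl)c1)Oc1cccc(F)c1[C@@]([NH2+:10]CCC)([O-:6])OC)Cl.[nH:5]1[c:1](cccc1)=[O:8]>>C(C)C[NH:10][C@@](c1c(cccc1F)Oc1ncc(Cl)cc1NS(=O)(=O)c1ccc(Cl)c(c1)Cl)(OC)[OH:6].c1cc[n:5][c:1]([OH:8])c1`. The drawing shows a proton relay through 2-pyridone that turns a zwitterionic tetrahedral adduct into the neutral one.

In the substrate, N10 carries a positive formal charge and O6 a negative one. Both are bonded to one carbon, which also bears the methoxy group and the aryl ring. In the pyridone, H5 is bonded to N5, and O8 is joined to C1 by a double bond. Four bonds to hydrogen change as drawn: O6-H5 and H10-O8 form, and N10-H10 and N5-H5 break.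

The forecaster reasoned that the separated charges on N10 and O6 would be very poorly stabilised in the gas phase. It expected their neutralisation to release a great deal of energy, even after the cost of tautomerising the pyridone. The forecaster concluded that this driving force should keep the barrier down. It pictured both protons moving nearly linearly within a roomy ring.

For the lengths, the forecaster judged O6 to be the strongest base present and the pyridone proton to be fairly acidic. It expected H5 to lead, with N5-H5 the more stretched of the two breaking bonds. H10 should lag, with N10-H10 stretched only moderately.

These expectations came from the structures alone. The computed values can now be set beside them, one at a time.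

Both energies and geometries were produced by the neural network potential OrbMol v2. The zero is the path's first minimum, in gas-phase electronic energy; at the start of the path the molecules lie together as a single complex.

The energies come first. Between the two sides of the step, the calculation finds a reaction energy of 0.1 kcal/mol between the path's two minima, with the products together as one complex. At this level and from this zero, the large release of energy that the forecaster expected does not appear. For the height of the saddle point, the computed value is a barrier of 6.9 kcal/mol. The blind guess of 3.0 kcal/mol for the barrier lies 3.9 kcal/mol under the calculated value. One conformer and arrangement of the partners was followed, and a lower one is not ruled out.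

The geometry comes next, beginning with the bonds that form. For the new bond O6-H5, the optimised structures have an O6-H5 length of 1.19 Å in the transition state and an O6-H5 distance of 1.00 Å at the end of the path. The other new bond shows an H10-O8 length of 1.28 Å at the saddle point and an H10-O8 distance of 1.00 Å at the path's end. H10-O8 at the saddle point, 1.28 Å, is longer than O6-H5, 1.19 Å.

Bond orders are of Wiberg's kind, taken from GFN2-xTB. The saddle point has an O6-H5 bond order of 0.45 at the saddle point beside an H10-O8 bond order of 0.37. The carbon-oxygen bond of the pyridone shows an O8-C1 bond order of 1.32.

The two bonds that break remain. For the bond between N10 and H10, the computation gives N10-H10 at 1.05 Å at the path's reactant end and an N10-H10 distance of 1.22 Å at the saddle. The forecast of 1.15 Å for N10-H10 is 0.07 Å shorter than the calculated value. On the pyridone, the bond between N5 and H5 shows an N5-H5 separation of 1.04 Å at the reactant end and an N5-H5 distance of 1.29 Å in the transition structure. The forecast of 1.30 Å for N5-H5 is 0.01 Å longer than the calculated value. The potential approximates ωB97M-V with def2-TZVPD. The energy of the saddle point was lowered by three tenths of a kcal/mol, to agree with DFT on related steps. Electronic energies include no zero-point energy, and a hydrogen moves in this step. The drawing leaves out a hydrogen bond from a hydrogen on nitrogen of the substrate to O6, present at all three points.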